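Notes to self on the ring closure `O[c:5]1[c:6](O)[c:9](O)[nH][cH:3]1>>O[C:5]1=[C:6](O)[C@:9]2(O)N[C@H:3]12`.

Start with what sits where in `O[c:5]1[c:6](O)[c:9](O)[nH][cH:3]1`. It is a five-membered ring made of four carbons and one nitrogen, and the nitrogen carries a hydrogen. C9 and C3 are the two carbons bonded to that nitrogen. C9 bears a hydroxyl group, C3 bears only a hydrogen. C6 and C5 are the two remaining ring carbons, each with a hydroxyl group of its own; C6 is bonded to C9, C5 is bonded to C3, and C6 and C5 are bonded to each other. Three hydroxyl groups in all, on three neighbouring carbons.

Now the product, `O[C:5]1=[C:6](O)[C@:9]2(O)N[C@H:3]12`. C9-C3 forms, a new bond straight across the ring between the two carbons that flank the nitrogen. That splits the old ring into two fused ones sharing the new bond: a three-membered ring of C9, C3 and the nitrogen, and a four-membered ring of C9, C6, C5 and C3. In the drawing the only double bond left lies between C6 and C5. Both C9 and C3 end up with four single bonds and are stereocentres. The reacting atoms at the transition state form the four-membered ring; the ring of three atoms runs through C9, C3 and the spectator nitrogen.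

Questions to carry along the path. How long is C9-C3 where the stretch of bond changes opens, and what is the energy there? Where does the transition state lie in that stretch? Do the bonds change in one go or in separate phases? How high is the barrier? Where do the atoms stand at the product end?

Two conventions to fix. On bonding, by bond order is meant the Wiberg bond order in the IAO basis. On energies, what follows is electronic energy at B3LYP-D3(BJ)/def2-SVP in the gas phase wherever nothing else is named, with each barrier counted from the minimum at the reactant end of the path.

Look at the distance across the ring near the reactant end of the stretch: the calculation gives that at 3% of the stretch of the path in which the bonds change the electronic energy at B3LYP-D3(BJ)/def2-SVP in the gas phase is 84.2 kcal/mol above the minimum at the reactant end of the path, with C9-C3 at 2.07 Å (bond order 0.18).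

Next thing to locate is the top. In the calculation the transition state comes at 29% of the stretch of the path in which the bonds change, and judged by how far the bond changes have come, the transition state is early. For the new bond itself, C9-C3 is half changed at 42% of the stretch of the path in which the bonds change. As for the sequence of all four bond changes, along the path the bonds change in one stage.

The height of the top: the calculation gives a barrier of 86.9 kcal/mol in electronic energy above the minimum at the reactant end of the path at B3LYP-D3(BJ)/def2-SVP in the gas phase. On the same geometry a second calculation gives a barrier of 84.5 kcal/mol in electronic energy above the minimum at the reactant end of the path at ωB97M-V/def2-TZVP//B3LYP-D3(BJ)/def2-SVP in the gas phase.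

Past the top, keep watching the same distance, now inside the three-membered ring, and the energy that goes with it. Near the product end the calculation gives that at 97% of the stretch of the path in which the bonds change the electronic energy at B3LYP-D3(BJ)/def2-SVP in the gas phase is 73.3 kcal/mol above the minimum at the reactant end of the path, with C9-C3 at 1.51 Å (bond order 0.87).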